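Let us start at the reactant end, where you have two separate molecules and every bond is still as drawn. One is `CC(=O)/[CH:5]=[N+:4](/C)[O-:9]`. Look at its three reacting atoms: C5 is a carbon that carries the acetyl group and is drawn with a double bond to N4, N4 carries a methyl group and a formal positive charge, and O9 sits on N4 with a formal negative charge. The other molecule is `C[Se][CH:3]=[CH2:6]`. Here C3 bears the methylselanyl group, and C6 is the methylene end of the double bond.

Now look at the product, `C[Se][C@@H:3]1[O:9][N:4](C)[C@H:5](C(C)=O)[CH2:6]1`. What has happened? Two new bonds stand there. C5-C6 forms, and O9-C3 forms. With them a ring of five atoms is drawn: C3, O9, N4, C5 and C6. The bookkeeping inside the partners goes along with this. C5-N4 drops to a single bond, and C6-C3 drops to a single bond as well. The selenium substituent ends up on the ring carbon next to oxygen, the acetyl group on the ring carbon next to nitrogen. The calculation describes the transition state as a ring of five reacting atoms, in the exo arrangement, with the carbonyl of the acetyl group s-trans to the reacting C5-N4 double bond.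

That leaves you with questions that the drawings cannot settle. Does the path run through one stage or through several? Where on it does the transition state lie? How high is the barrier? And how far have C5-C6 and O9-C3 each come at a given point?

Two conventions, and then we walk. Throughout, by bond order is meant the Wiberg bond order in the IAO basis, by charge the IAO charge. Also, energies are given in electronic energy at B3LYP-D3(BJ)/def2-SVP in the gas phase, unless something else is named, and a barrier is counted from the complex of the two partners.

Take the number of stages to begin with: the path has a single stage. There is no intermediate to stop at, and you can follow the two closing distances from one end to the other.

Where do the four bonding atoms stand near the start of the stretch? Watch the two gaps between the partners: at 4% of the stretch of the path in which the bonds change the electronic energy at B3LYP-D3(BJ)/def2-SVP in the gas phase is 5.3 kcal/mol above the complex of the two partners, with C5-C6 at 2.65 Å (bond order 0.07), O9-C3 at 2.57 Å (0.06).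

Next, ask where the top of the energy profile is. In the calculation, the transition state lies at 45% of the stretch of the path in which the bonds change. What does the molecule look like there? Keep your eye on the same two distances and their bond orders: at 45% of the stretch of the path in which the bonds change the electronic energy at B3LYP-D3(BJ)/def2-SVP in the gas phase is 14.3 kcal/mol above the complex of the two partners, with C5-C6 at 2.10 Å (bond order 0.44), O9-C3 at 2.16 Å (0.33). How is this position to be judged? The verdict is that judged by how far the bond changes have come, the transition state is early.

How high is that top? The path itself has a 14.3 kcal/mol barrier in electronic energy above the complex of the two partners at B3LYP-D3(BJ)/def2-SVP in the gas phase. On the same geometries, the second method yields a 16.5 kcal/mol barrier in electronic energy above the complex of the two partners at ωB97M-V/def2-TZVP//B3LYP-D3(BJ)/def2-SVP in the gas phase.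

Now step just past the saddle point and look again at the two new bonds: at 50% of the stretch of the path in which the bonds change the electronic energy at B3LYP-D3(BJ)/def2-SVP in the gas phase is 13.7 kcal/mol above the complex of the two partners, with C5-C6 at 2.02 Å (bond order 0.53), O9-C3 at 2.10 Å (0.40).

One question is left: where does each new bond reach its midpoint? For the carbon-carbon bond, C5-C6 is half changed at 48% of the stretch of the path in which the bonds change. For the carbon-oxygen bond, O9-C3 is half changed at 59% of that stretch.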